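`C/[N:2]=[N+:3](\C)[N-:9]c1ccc(Br)cc1.FC(F)(F)[C:1]#[CH:5]`

Notes on this step, for later use. Two bonds have to be made: N2-C5 and N9-C1. As drawn, nothing has to break outright. N2-N3 drops to a single bond, and C1-C5 goes from a triple bond to a double bond. N3-N9 is drawn as a single bond on both sides.

The reaction as drawn: `C/[N:2]=[N+:3](\C)[N-:9]c1ccc(Br)cc1.FC(F)(F)[C:1]#[CH:5]>>C[N:2]1[N:3](C)[N:9](c2ccc(Br)cc2)[C:1](C(F)(F)F)=[CH:5]1`

Reading the left side: the three nitrogens form a chain, N2, N3, N9. N2 carries a methyl group and is double-bonded to N3. N3 carries the second methyl group and the formal positive charge. N9 carries the formal negative charge and the aryl ring, which has bromine para to N9. The alkyne has two carbons to look at: C1 carries the trifluoromethyl group and C5 carries the hydrogen.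

Reading the right side: N2 is now bonded to C5 and N9 to C1, and the atoms N2, N3, N9, C1 and C5 make a five-membered ring, with the double bond between C1 and C5. The carbon with the trifluoromethyl group is joined to the nitrogen with the aryl ring, and the carbon with the hydrogen is joined to a nitrogen with a methyl group.

As drawn, from left to right, this step is a 1,3-dipolar cycloaddition of an azimine to an alkyne.

What is open? Where on the path does the transition state lie? How high is the barrier? Do N2-C5 and N9-C1 change together or one after the other? And how large is the reaction energy?

Now along the path, from the reactant end. A convention for these notes: unless something else is named, an energy here is an electronic energy at B3LYP-D3(BJ)/def2-SVP in the gas phase, and a barrier is counted from the complex of the two partners. One more, for the bonds: by bond order is meant the Wiberg bond order in the IAO basis.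

The things to look at in the molecule are the two new contacts, the distance and the bond order across each of N2-C5 and N9-C1.

At 26% of the stretch of the path in which the bonds change the electronic energy at B3LYP-D3(BJ)/def2-SVP in the gas phase is 14.2 kcal/mol above the complex of the two partners, with N2-C5 at 2.16 Å (bond order 0.24), N9-C1 at 2.49 Å (0.13).

Next to locate is the maximum of the energy along the path. The transition state lies at 40% of the stretch of the path in which the bonds change, and judged by how far the bond changes have come, the transition state is early.

How many stages are there on this path? The path has a single stage.

And the height of that maximum? In the calculation this step has a barrier in electronic energy above the complex of the two partners at B3LYP-D3(BJ)/def2-SVP in the gas phase that comes to 16.1 kcal/mol. Right beside it stands a barrier in electronic energy above the complex of the two partners at ωB97M-V/def2-TZVP//B3LYP-D3(BJ)/def2-SVP in the gas phase that comes to 18.1 kcal/mol.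

Past the maximum, the same two contacts, N2-C5 and N9-C1, are the things to read again.

At 48% of the stretch of the path in which the bonds change the electronic energy at B3LYP-D3(BJ)/def2-SVP in the gas phase is 14.8 kcal/mol above the complex of the two partners, with N2-C5 at 1.84 Å (bond order 0.58), N9-C1 at 2.28 Å (0.32).

At 48% of that stretch the path is not yet at its end: the energy there lies 66.2 kcal/mol above the minimum at the product end of the path. The calculation gives a reaction energy of -51.4 kcal/mol in electronic energy between the minima at the two ends of the path at B3LYP-D3(BJ)/def2-SVP in the gas phase.

Do N2-C5 and N9-C1 change together or one after the other? N2-C5 reaches half of its change at 47% of the stretch of the path in which the bonds change; N9-C1 reaches half of its change at 65% of that stretch.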